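The forecaster looked at the structures and thought of the oxygen bridge before anything else. I put the step down in front of me: `CCC(=O)[C:1]1=[C:5](C(=O)OC)[C@@H:3]2O[C@H:6]1[CH:8]=[CH:7]2>>CCC(=O)[c:1]1[c:5](C(=O)OC)[cH:3]o[cH:6]1.[CH:7]#[CH:8]`. As drawn, from left to right, this step is a retro-Diels-Alder loss of an alkyne from a 7-oxanorbornadiene to a furan.

I read the reactant atom by atom. C1 carries the ketone. C5 carries the methyl ester. C1 and C5 share a double bond. C3 stands next to C5, C6 stands next to C1, and the oxygen bridges C3 and C6. C7 and C8 share the second double bond, and each of them holds one hydrogen. C7 is joined to C3. C8 is joined to C6. C3-C7 and C6-C8 are the two bonds that break. I commit to that.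

Now the products. C7 and C8 leave as the alkyne `[CH:7]#[CH:8]`. The rest stays as the furan `CCC(=O)[c:1]1[cH:6]o[cH:3][c:5]1C(=O)OC`, with its oxygen between C3 and C6. In the furan as drawn, C3-C5 and C1-C6 rise to double bonds and C5-C1 drops to a single bond. In the alkyne, C8-C7 rises to a triple bond. That is my account of the drawn change.

Before I open the calculation, I go back to the reasoning from the structures alone. The forecaster reasoned that the furan ring should be the engine of the step. It expected the small gas set free to help as well. Even so, the forecaster judged that losing the bare alkyne should cost a real price in enthalpy. The forecaster assumed that the ketone and the ester on the forming furan would do little to bring that price down. From all this the forecaster concluded what the barrier should be. The forecaster expected both breaking bonds to be stretched about midway between a single bond and separation. It concluded that the transition state should be central.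

Now the calculation. I fix its terms once. What follows is free energy (low modes after Grimme, 1 atm) at ωB97X-D/def2-TZVP on geometries from B3LYP-D3(BJ)/def2-SVP in the gas phase wherever nothing else is named, with each barrier counted from the reactant at its lowest located minimum.

I begin with the height of the climb. The calculation gives a barrier of 39.2 kcal/mol in free energy (low modes after Grimme, 1 atm) above the reactant at its lowest located minimum at ωB97X-D/def2-TZVP//B3LYP-D3(BJ)/def2-SVP in the gas phase. The blind forecast of 33.0 kcal/mol for the barrier in free energy (low modes after Grimme, 1 atm) above the reactant at its lowest located minimum at ωB97X-D/def2-TZVP//B3LYP-D3(BJ)/def2-SVP in the gas phase came out 6.2 kcal/mol too low.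

I look across the whole step next. Between its two sides I find a reaction energy of 1.3 kcal/mol in free energy (low modes after Grimme, 1 atm) between the separate, relaxed molecules of the two sides at ωB97X-D/def2-TZVP//B3LYP-D3(BJ)/def2-SVP in the gas phase.

What sort of point sits at the top? The optimised structure has a single imaginary frequency of 566i cm-1. I divide that motion between the two bonds. Of the stretching of the two breaking bonds in the imaginary mode, C3-C7 makes up 48%.

I take the bond on the ester side of the ring now. The path opens with C3-C7 measuring 1.55 Å at the reactant end of the path and reaches C3-C7 measuring 2.16 Å at the transition state. The forecast of 2.23 Å for C3-C7 came out 0.07 Å too long, which counts as a hit.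

On to the bond on the ketone side. Here the path opens with C6-C8 measuring 1.55 Å at the reactant end of the path and reaches C6-C8 measuring 2.12 Å at the transition state. The forecast of 2.20 Å for C6-C8 came out 0.08 Å too long, which counts as a hit. Side by side, C3-C7 at the transition state, 2.16 Å, is longer than C6-C8, 2.12 Å.

Lengths give me distances. I want the bonding as well. By bond order is meant the Wiberg bond order in the IAO basis, by charge the IAO charge, at B3LYP-D3(BJ)/def2-SVP. The two breaking bonds show a C3-C7 bond order of 0.38 at the transition state and a C6-C8 bond order of 0.39. The ring of the coming furan carries a C3-C5 bond order of 1.27, a C1-C6 bond order of 1.27 and a C5-C1 bond order of 1.41. The departing unit carries a C8-C7 bond order of 2.49.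

I check the two departing carbons at both ends. For C8 I find a charge of -0.15 e on C8 at the reactant end of the path and a charge of -0.20 e on C8 at the transition state. For C7 I find a charge of -0.16 e on C7 at the reactant end of the path and a charge of -0.21 e on C7 at the transition state.

Now the course of the path. Along the path C3-C7 and C6-C8 change together. I also note that along the path the bonds change in one stage.

How far have the bonds come? I take them one at a time. C3-C7 has made 61% of its change in bond order at the transition state. For the other bond, C6-C8 has made 60% of its change in bond order. One figure covers the pair. On average the two breaking bonds stand at 60% of their change in bond order. The blind forecast that the transition state would be central does not hold: the transition state is late.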